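`[CH3:3][OH:7].Clc1cccc([N:2]=[CH2:9])c1`

The bonds to be made and broken, H3-C9, H7-N2, H3-C3 and O7-H7, stand between the named atoms of `[CH3:3][OH:7].Clc1cccc([N:2]=[CH2:9])c1>>[CH2:3]=[O:7].Clc1cccc([NH:2][CH3:9])c1`. As drawn, from left to right, this step is an uncatalysed transfer of two hydrogens from an alcohol to an imine.

Two molecules stand on the left. The alcohol `[CH3:3][OH:7]` is methanol: C3 carries three hydrogens, H3 among them, and is joined by a single bond to O7, whose one hydrogen is H7. The imine `[CH2:9]=[N:2]c1cccc(Cl)c1` has a methylene end, C9, joined by a double bond to N2; at this stage N2 carries no hydrogen, and its third bond goes to a benzene ring with a chlorine meta to the nitrogen. Two molecules stand on the right as well. In `[CH2:3]=[O:7]`, formaldehyde, C3 carries two hydrogens and O7 carries none. The other product, `[CH3:9][NH:2]c1cccc(Cl)c1`, is a secondary amine: N2 bears the former H7, the chlorinated ring and C9, and C9 is a methyl carbon with the former H3 as its third hydrogen.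

New on the product side are H3-C9 and H7-N2; gone are H3-C3 and O7-H7. H3 passes from C3 to C9, and H7 passes from O7 to N2. C3-O7 rises to a double bond, and C9-N2 drops to a single bond. All four molecules are drawn without formal charges.

Electronic energies in the gas phase are used throughout; a reaction energy is the difference between the separate, relaxed molecules of the two sides; one set of geometries, optimised at B3LYP-D3(BJ)/def2-SVP, serves both levels. For this step the calculation gives a reaction energy of -9.9 kcal/mol at B3LYP-D3(BJ)/def2-SVP and of -6.9 kcal/mol at ωB97M-V/def2-TZVP: the reaction energy shifts by +3.0 kcal/mol. Within the class, over 168 counted steps, the same change of level shifts the reaction energy by +1.7 kcal/mol in the median, by +0.2 kcal/mol to +2.8 kcal/mol in eight of ten; this step is among those counted and lies over that span. As to a further step of the class, the class's rule gives that step's reaction energy at ωB97M-V/def2-TZVP as the one at B3LYP-D3(BJ)/def2-SVP plus 1.7 kcal/mol, usually to within 1.5 kcal/mol, as far as that span reaches from the median; what the margin covers is the shift's spread among the counted steps, not the error of either level. Worked on this step, -9.9 kcal/mol plus 1.7 kcal/mol makes -8.2 kcal/mol; the calculation at ωB97M-V/def2-TZVP has -6.9 kcal/mol, 1.3 kcal/mol away, inside the margin; since the margin is the span's longer side, a step beyond the end nearer the median can still lie inside it.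

How often such an estimate holds was counted on some computed cases of the class; for further cases it may hold less often.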